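Let us begin with what is drawn on the board. We have one azide, `COC(=O)[N:7]=[N+:5]=[N-:6]`. A methoxycarbonyl group sits directly on N7, and N6 is the terminal nitrogen. Against this azide we set two terminal alkynes, `C#CCC(F)(F)F` and `C#CCC1OCCO1`. We write the reaction of the first alkyne out with its labels: `COC(=O)[N:7]=[N+:5]=[N-:6].FC(F)(F)C[C:2]#[CH:9]>>COC(=O)[n:7]1[n:5][n:6][cH:9][c:2]1CC(F)(F)F`. Two bonds form, N7-C2 and N6-C9. C9 carries its hydrogen and nothing else. C2 carries a methylene, and on that methylene stands the group we change: trifluoromethyl in one member, 1,3-dioxolan-2-yl in the other. The change sits one carbon away from C2, and the azide and the alkyne unit stay the same in both members.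

From these structures the forecaster reasoned that the ester group would make the azide an electron-poor dipole. It expected the alkyne to donate into the azide, with the barrier following how electron-rich the triple bond would be. The forecaster argued that the trifluoromethyl group should pull electron density out of the triple bond and raise the barrier. The 1,3-dioxolan-2-yl group should withdraw too through its two oxygens, but it would do so much less than three fluorines would. Its oxygen lone pairs might also offer a stabilizing electrostatic contact with the azide terminus. The forecaster concluded that the 1,3-dioxolan-2-yl member would have the lower barrier, with the trifluoromethyl member a little higher. It expected the gap to stay small, with the methylene insulating both groups.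

We need energies now: unless the sentence names something else, read every energy as electronic energy at ωB97M-V/def2-TZVP on geometries from B3LYP-D3(BJ)/def2-SVP in the gas phase and every barrier as measured from the separated molecules. The blind forecast that the 1,3-dioxolan-2-yl member would have the lower barrier holds: the barrier in electronic energy above the separated molecules at ωB97M-V/def2-TZVP//B3LYP-D3(BJ)/def2-SVP in the gas phase for the trifluoromethyl member, 20.3 kcal/mol, is higher than that for the 1,3-dioxolan-2-yl member, 19.1 kcal/mol. As for the size of the gap, the blind forecast of 1.2 kcal/mol for the gap by which the 1,3-dioxolan-2-yl member would lie below the other, both barriers taken in electronic energy above the separated molecules at ωB97M-V/def2-TZVP//B3LYP-D3(BJ)/def2-SVP in the gas phase, came out exactly right, which counts as a hit. Read from one member to the other, the barrier in electronic energy above the separated molecules at ωB97M-V/def2-TZVP//B3LYP-D3(BJ)/def2-SVP in the gas phase of the 1,3-dioxolan-2-yl member lies 1.2 kcal/mol below that of the trifluoromethyl member.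

Now we go to the two transition states and take the bonds one at a time. By bond order is meant the Wiberg bond order in the IAO basis, by charge the IAO charge, at B3LYP-D3(BJ)/def2-SVP. The group we changed stands beyond C2. The bond to ask about next is N7-C2. N7-C2 at the transition state of the 1,3-dioxolan-2-yl member, 2.25 Å, is longer than that bond at the transition state of the trifluoromethyl member, 2.21 Å. From there we cross to the other end of the dipole and to the reacting atoms. The two members are about the same in the N6-C9 distance, the charge on N7, the charge on N6, the charge on C2 and the charge on C9, all at the transition state. We then stay inside each member and put its two forming bonds side by side. N7-C2 at the transition state of the trifluoromethyl member, 2.21 Å, is longer than N6-C9, 2.14 Å, and N6-C9 at the transition state of the 1,3-dioxolan-2-yl member, 2.11 Å, is shorter than N7-C2, 2.25 Å. How far along the path do these saddle points stand? The transition state is early in both members.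

The step ends in the triazoles `COC(=O)n1nncc1CC(F)(F)F` and `COC(=O)n1nncc1CC1OCCO1`. The reaction energy in electronic energy between the separate, relaxed molecules of the two sides at ωB97M-V/def2-TZVP//B3LYP-D3(BJ)/def2-SVP in the gas phase for the trifluoromethyl member, -66.9 kcal/mol, and that for the 1,3-dioxolan-2-yl member, -67.9 kcal/mol, are about the same. One comparison remains, and it stays with the barriers. The barrier in electronic energy above the separated molecules at B3LYP-D3(BJ)/def2-SVP in the gas phase for the 1,3-dioxolan-2-yl member, 10.8 kcal/mol, is lower than that for the trifluoromethyl member, 12.7 kcal/mol.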